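The ring of `CO[B:5](OC)[C@H:4]1[CH:2]=[CH:1][CH:6]=[C:3]1OC` is a five-membered carbon ring. Its boron atom B5 bears two methoxy groups and stands on C4, and C3, a ring neighbour of C4, bears a third methoxy group. The 4-pyridyl member, `CO[B:5](OC)[C@H:4]1[CH:2]=[CH:1][CH:6]=[C:3]1c1ccncc1`, carries a 4-pyridyl group on C3 in that place, and the two molecules differ in nothing else. The step, drawn for the methoxy member, is `CO[B:5](OC)[C@H:4]1[CH:2]=[CH:1][CH:6]=[C:3]1OC>>CO[B:5](OC)[C@@H:2]1[CH:4]=[C:3](OC)[CH:6]=[CH:1]1`: B5-C2 forms, B5-C4 breaks, and the boron moves to C2, the other ring neighbour of C4. In the drawing, C4-C3 rises to a double bond, C6-C3 drops to a single bond, C1-C6 rises to a double bond and C2-C1 drops to a single bond. C3 itself forms and breaks no bond to boron; it stands next to C4, the carbon that gives up B5, and it is an end of the diene of the reactant.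

From the structures one would expect a group on C3 to act directly on that diene. The forecaster reasoned that the 4-pyridyl group would conjugate with the diene and stabilize the reactant minimum. It expected that payoff to vanish largely at the transition state. A methoxy group was thought to stabilize the diene to a lesser degree. The forecaster argued that its inductive pull at C3 would give some help at the transition state. It concluded that the methoxy member should have the lower barrier, and that a real gap should separate the two members.

Barriers are counted from the reactant at its lowest located minimum; unless something else is named they are given in electronic energy, in the gas phase, at ωB97M-V/def2-TZVP//B3LYP-D3(BJ)/def2-SVP. Concerning the order of the two members, the blind forecast that the methoxy member would have the lower barrier does not hold: the barrier in electronic energy above the reactant at its lowest located minimum at ωB97M-V/def2-TZVP//B3LYP-D3(BJ)/def2-SVP in the gas phase for the 4-pyridyl member, 14.4 kcal/mol, is lower than that for the methoxy member, 15.6 kcal/mol. The blind forecast of 1.5 kcal/mol for the gap by which the methoxy member would lie below the other, both barriers taken in electronic energy above the reactant at its lowest located minimum at ωB97M-V/def2-TZVP//B3LYP-D3(BJ)/def2-SVP in the gas phase, came out 2.7 kcal/mol too large. As a direct difference, the barrier in electronic energy above the reactant at its lowest located minimum at ωB97M-V/def2-TZVP//B3LYP-D3(BJ)/def2-SVP in the gas phase of the methoxy member lies 1.2 kcal/mol above that of the 4-pyridyl member. The barrier in electronic energy above the reactant at its lowest located minimum at B3LYP-D3(BJ)/def2-SVP in the gas phase for the 4-pyridyl member, 14.8 kcal/mol, and that for the methoxy member, 14.6 kcal/mol, are about the same.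

The two transition states come next; charges are IAO charges and bond orders are Wiberg bond orders in the IAO basis, at B3LYP-D3(BJ)/def2-SVP. The changed group stands next to C4, and the question there is how long B5-C4 is. B5-C4 at the transition state of the 4-pyridyl member, 1.83 Å, is longer than that bond at the transition state of the methoxy member, 1.77 Å. At the carbon that receives the boron, the two members are about the same in the B5-C2 distance and the charge on C2, all at the transition state. Each member can then be held against itself: B5-C2 at the transition state of the methoxy member, 1.79 Å, and B5-C4, 1.77 Å, are about the same, and B5-C2 at the transition state of the 4-pyridyl member, 1.80 Å, and B5-C4, 1.83 Å, are about the same. The transition state is central in both members. Where the step ends is the next question. The reaction energy in electronic energy between the reactant and the product, each at its lowest located minimum at ωB97M-V/def2-TZVP//B3LYP-D3(BJ)/def2-SVP in the gas phase for the 4-pyridyl member, 2.4 kcal/mol, is higher than that for the methoxy member, 0.9 kcal/mol. Back at the transition state, the carbon C4 itself remains. The charge on C4 at the transition state of the methoxy member, -0.27 e, is more negative than that at the transition state of the 4-pyridyl member, -0.20 e. Does the charge on C4 go along with the barrier here? In this pair the lower barrier in electronic energy above the reactant at its lowest located minimum at ωB97M-V/def2-TZVP//B3LYP-D3(BJ)/def2-SVP in the gas phase goes with the less negative charge on C4 at the transition state.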